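The two reactants are ethane, `C[CH3:2]`, and a methyl-substituted five-membered ring with two nitrogen atoms, `Cc1c[nH]cn1`. Read with labels, `C[c:1]1[n:9][cH:3][nH][cH:8]1`, the ring carbon C3 sits between N9 and the nitrogen that bears a hydrogen. C8 is bonded to that same nitrogen and to C1, and C1 carries the methyl group and is bonded to N9. In ethane, C2 carries H2 and a methyl group. The product is one molecule, `C[C:1]1=[N:9][CH:3]([CH2:2]C)N[CH2:8]1`. Setting the drawings side by side, C3-C2 forms, C8-H2 forms and C2-H2 breaks. As drawn, the product keeps one double bond in the ring, between C1 and N9.

The forecaster reasoned that nothing in either reactant is polarised enough to help the exchange of bonds. It reasoned that a strong bond from carbon to hydrogen has to be given up and that the cyclic delocalisation of the ring is lost, so the barrier should be very high. The hydrogen was expected to sit beyond the middle between its two carbons. The forecaster argued that the two carbons are of like character, so the forming bond to H2 should be the shorter one and should be further along in bond order than the breaking one.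

The RGD1 data set reports no path followed from this saddle point at a DFT level; it assigned the saddle point to this reaction with a trained classifier. The saddle point and the energies are the set's: electronic energies at B3LYP-D3/TZVP in the gas phase, each side as the set optimised it, each molecule on its own. Ours, at B3LYP-D3(BJ)/def2-SVP on the set's geometries, are the bond orders (Wiberg, IAO basis) and the IAO charges.

What do the three changing bonds look like at the saddle point? The calculation gives 1.27 Å for C8-H2 and 2.39 Å for C3-C2 and 1.70 Å for C2-H2 at the transition state. On the forming bond to hydrogen: the forecast of 1.38 Å for C8-H2 came out 0.11 Å too long, which counts as a hit. On the breaking bond: the forecast of 1.48 Å for C2-H2 came out 0.22 Å too short.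

How far has each bond come? In terms of bond order, C8-H2 stands at 67% of its change in bond order, and C2-H2 stands at 68% of its change in bond order. On these two bonds set against each other: the blind forecast that C8-H2 would be further along than C2-H2 at the transition state does not hold: C2-H2 and C8-H2 are about equally far along at the transition state. For the new bond between the carbons, C3-C2 stands at 39% of its change in bond order at the transition state. On the two forming bonds: at the transition state, C8-H2 is further along than C3-C2. As to where the saddle point stands between the two sides, the transition state is central.

The ring bonds next to the reacting atoms can be asked about as well. The calculation gives C1-N9 with a bond order of 1.58 at the transition state and C8-C1 with a bond order of 1.14.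

How high is the saddle point? The calculation gives a barrier above the separate reactants that comes to 72.2 kcal/mol. On this height: the blind forecast of 68.0 kcal/mol for the barrier came out 4.2 kcal/mol too low. For the two sides set against each other, the calculation gives a reaction energy that comes to 6.5 kcal/mol. For the back reaction it gives a 65.7 kcal/mol reverse barrier above the product.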